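The forecaster could see the structures, the bonds that change, the level, the medium and the question, and no number of any calculation. The reaction before it is `CC[N+:4](=[CH2:2])[O-:9].CC[C:1](C)=[CH2:6]>>CC[N:4]1[CH2:2][C@@:1](C)(CC)[CH2:6][O:9]1`. The step drawn here, read from left to right, is a 1,3-dipolar cycloaddition of a nitrone to an alkene. In the drawing, partner A is `[CH2:2]=[N+:4]([O-:9])CC`, which bears C2, N4 and O9, and partner B is `[CH2:6]=[C:1](C)CC`, which bears C1 and C6. Partner A has a methylene carbon C2 doubly bonded to the positively charged N4, which also carries an ethyl group and the negatively charged O9. Partner B has the double bond C1-C6: C1 carries a methyl and an ethyl group, and C6 is a methylene end. In the product, N4, C2, C1, C6 and O9 make up a five-membered ring, and C1 is quaternary. Two bonds form, C2-C1 and O9-C6. C2-N4 drops to a single bond, and C1-C6 drops to a single bond.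

The forecaster reasoned that the two alkyl groups on C1 would raise the electron density of the alkene. It mistook the oxygen for the electrophilic terminus, which in a nitrone is the carbon, and expected the oxygen to attack the open carbon C6 more readily than C2 would bond to the substituted carbon C1. The carbon-oxygen distance at the transition state should therefore be the shorter one, and the carbon-carbon contact should remain the longer one. The forecaster judged both partners to be unactivated, and it thought the substitution at C1 would add to the barrier. It reasoned that trading two pi bonds for two sigma bonds and a ring would release a great deal of energy, so the transition state should come early on the path.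

In the calculation, the path runs in one stage, with a single imaginary frequency of 410i cm-1 at the saddle point. The transition state is exo, and its reacting atoms form a ring of five. The optimised structure has C2-C1 measuring 2.15 Å at the transition state; the forecast of 2.35 Å for C2-C1 is 0.20 Å longer than the calculated value. For the other forming bond, the same structure has O9-C6 measuring 2.12 Å. The forecast of 2.10 Å for O9-C6 is 0.02 Å shorter than the calculated value and counts as a hit. The closed ring has C2-C1 measuring 1.57 Å at the product end of the path and O9-C6 measuring 1.43 Å. Within the imaginary mode, C2-C1 makes up 60% of the stretching of the two forming bonds in the imaginary mode, and O9-C6 makes up 40% of the stretching of the two forming bonds in the imaginary mode.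

How far have the bonds come at the saddle point? Bond orders are Wiberg bond orders in the IAO basis and charges are IAO charges, at B3LYP-D3(BJ)/def2-SVP. For the two new bonds, the bond order of C2-C1 at the transition state, 0.40, and that of O9-C6, 0.37, are about the same. Among the reacting atoms, the same structure also has C2-N4 with a bond order of 1.35 at the transition state, C1-C6 with a bond order of 1.48 and N4-O9 with a bond order of 1.22. C2-C1 has made 42% of its change in bond order, and O9-C6 has made 38% of its change in bond order. The two forming bonds have made 40% of their change in bond order on average. The blind forecast that the transition state would be early does not hold: this is a central transition state.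

Next come the charges on the four atoms that take part in the new bonds. The nitrone carbon has -0.27 e on C2 at the reactant end of the path and -0.19 e on C2 at the transition state. The oxygen terminus has -0.51 e on O9 at the reactant end of the path and -0.43 e on O9 at the transition state. On the alkene, the calculation assigns 0.04 e on C1 at the reactant end of the path and -0.01 e on C1 at the transition state. The methylene end has -0.33 e on C6 at the reactant end of the path and -0.23 e on C6 at the transition state. For the two molecules as wholes, the saddle point has a net charge of -0.02 e on partner A at the transition state and a net charge of 0.02 e on partner B at the transition state.

What does the climb cost in energy? Here the level is ωB97M-V/def2-TZVP//B3LYP-D3(BJ)/def2-SVP in the gas phase, energies are told in electronic energy and a barrier is measured from the separated molecules, save where something else is named. The frontier orbitals of the first molecule are the HOMO of partner A at -6.1 eV at B3LYP-D3(BJ)/def2-SVP and the LUMO of partner A at -0.7 eV at B3LYP-D3(BJ)/def2-SVP. Those of the second are the HOMO of partner B at -6.7 eV at B3LYP-D3(BJ)/def2-SVP and the LUMO of partner B at 0.5 eV at B3LYP-D3(BJ)/def2-SVP. Between the two molecules, the gap from the HOMO of partner B to the LUMO of partner A at B3LYP-D3(BJ)/def2-SVP, 6.0 eV, is smaller than the gap from the HOMO of partner A to the LUMO of partner B at B3LYP-D3(BJ)/def2-SVP, 6.6 eV. Both partners must change shape to reach the saddle point, and the electronic distortion energy of partner B at B3LYP-D3(BJ)/def2-SVP in the gas phase, 11.5 kcal/mol, is smaller than that of partner A, 15.4 kcal/mol. Against that cost stands an electronic interaction energy of -15.4 kcal/mol between the two distorted partners at the transition state at B3LYP-D3(BJ)/def2-SVP in the gas phase. The 15.4 kcal/mol of electronic energy to distort partner A, the 11.5 kcal/mol of electronic energy to distort partner B and the electronic interaction energy of -15.4 kcal/mol between them add up to the barrier of 11.5 kcal/mol in electronic energy above the separated molecules at B3LYP-D3(BJ)/def2-SVP in the gas phase. Over the whole step, the calculation gives a reaction energy of -30.5 kcal/mol in electronic energy between the separate, relaxed molecules of the two sides at ωB97M-V/def2-TZVP//B3LYP-D3(BJ)/def2-SVP in the gas phase. The climb itself comes out as a barrier of 17.1 kcal/mol in electronic energy above the separated molecules at ωB97M-V/def2-TZVP//B3LYP-D3(BJ)/def2-SVP in the gas phase; the blind forecast of 16.0 kcal/mol for the barrier in electronic energy above the separated molecules at ωB97M-V/def2-TZVP//B3LYP-D3(BJ)/def2-SVP in the gas phase lies 1.1 kcal/mol under the calculated value and counts as a hit.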